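Two bonds have to be made in `N#C/[CH:2]=[CH:9]/[CH:5]=[CH2:4].CN(C)C(=O)[C:1]#[CH:6]>>CN(C)C(=O)[C:1]1=[CH:6][C@@H:2](C#N)[CH:9]=[CH:5][CH2:4]1`: C4-C1 and C2-C6. As drawn, from left to right, this step is a Diels-Alder reaction with an alkyne as the dienophile. Turning an acyl group about its bond to the alkyne carbon can give more than one saddle point, and only one of them is given here, so its barrier is not shown to be the lowest; a check of eight reactions of amide, aldehyde, trifluoromethyl ketone and diester alkynes (b3lyp-d3bj with def2-svp, up to five starts each) found two to four, the two lowest about the same in height on six, close on two. The diene `[CH2:4]=[CH:5]/[CH:9]=[CH:2]/C#N` is a four-carbon chain running C4, C5, C9, C2, with double bonds at C4-C5 and C9-C2. Its C4 end is a methylene, and its C2 end bears a cyano group and one hydrogen; C5 and C9 each bear one hydrogen. The alkyne `[CH:6]#[C:1]C(=O)N(C)C` has its triple bond at C1-C6: C1 carries the dimethylamide group through the carbonyl carbon, and C6 is the terminal carbon with its hydrogen. The new bond C4-C1 joins the methylene end to the amide-bearing alkyne carbon, and the new bond C2-C6 joins the cyano-bearing end to the terminal alkyne carbon. C4-C5 and C9-C2 each drop to a single bond, C5-C9 rises to a double bond, and C1-C6 goes from triple to double. The product `CN(C)C(=O)[C:1]1=[CH:6][C@@H:2](C#N)[CH:9]=[CH:5][CH2:4]1` holds a new six-membered carbon ring, and C2, now bonded to C9, C6, the cyano group and one hydrogen, is a stereocentre. The geometries come from B3LYP-D3(BJ)/def2-SVP; the barriers, electronic energies in the gas phase, count from the separated molecules. +5.0 kcal/mol: by so much this step's barrier moves from B3LYP-D3(BJ)/def2-SVP, 13.5 kcal/mol, to ωB97M-V/def2-TZVP, 18.5 kcal/mol. Over 377 steps of the class, computed alike, that change has a median of +6.2 kcal/mol; its middle eight tenths run from +4.8 kcal/mol to +8.3 kcal/mol: this step lies inside that span. On a next step computed alike the B3LYP-D3(BJ)/def2-SVP barrier and the class's median together estimate the barrier that ωB97M-V/def2-TZVP would give, allowance 2.1 kcal/mol: of the steps counted, eight of ten or more bear that out. Left as they are, this step's two barriers are 5.0 kcal/mol apart; the sum with the median is 19.7 kcal/mol, 1.2 kcal/mol the distance left: within the allowance. This step is itself among the 377 steps counted.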